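What can be read off the drawing before any number is asked for? The reactant `[H]/N=C1\OC[C@]12[NH:3][CH2:9]2` holds a three-membered ring made of N3, C9 and a spiro carbon. That spiro carbon also belongs to a four-membered ring, whose other members are a methylene group, an oxygen atom and a carbon that bears an exocyclic imine. N3 carries one hydrogen. C9 carries two, and one of them is H9. In the product `[H]/N=C1\OC[C@]12[NH2+:3][CH-:9]2` the former H9 sits on N3, which now has a formal positive charge, and C9 has a formal negative charge. Two bonds are involved: C9-H9 breaks and N3-H9 forms. N3 and C9 are directly bonded, so the reacting atoms close a ring of three at the transition state.

What would one expect from the structures alone? The forecaster reasoned that a hydrogen moving between two directly bonded atoms would have to pass through a bridged arrangement with poor overlap. It reasoned that the small ring would leave the hydrogen only a cramped route. The forecaster thought that the carbanion of the product would have nothing nearby to take up its charge, so that the product should lie high above the reactant. The barrier would have to exceed that height, and the forecaster expected it to be very high. The forecaster inferred that the transition state should then be late, with the breaking of the bond to carbon expected to come before the making of the bond to nitrogen. With a single migrating atom, the forecaster expected one continuous stage.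

Before the path can be followed, two conventions have to be known. On the energies: unless something else is named, an energy here is an electronic energy at B3LYP-D3(BJ)/def2-SVP in the gas phase, and a barrier is counted from the minimum at the reactant end of the path. On the electronic measures: the charges are IAO charges and the bond orders are of Wiberg's kind, in the IAO basis.

Where does H9 stand near the reactant end of the stretch, and what has been paid by then? The calculation finds that at 8% of the stretch of the path in which the bonds change the electronic energy at B3LYP-D3(BJ)/def2-SVP in the gas phase is 46.8 kcal/mol above the minimum at the reactant end of the path, with N3-H9 at 1.61 Å (bond order 0.07), C9-H9 at 1.12 Å (0.86).

The next thing to know is the top of the path. The calculation gives a barrier of 67.0 kcal/mol in electronic energy above the minimum at the reactant end of the path at B3LYP-D3(BJ)/def2-SVP in the gas phase. A second functional on the same geometries gives a barrier of 66.0 kcal/mol in electronic energy above the minimum at the reactant end of the path at ωB97M-V/def2-TZVP//B3LYP-D3(BJ)/def2-SVP in the gas phase. On the height, the blind forecast of 62.0 kcal/mol for the barrier in electronic energy above the minimum at the reactant end of the path at B3LYP-D3(BJ)/def2-SVP in the gas phase came out 5.0 kcal/mol too low.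

Where along the stretch does that top sit? According to the calculation, the transition state lies at 51% of the stretch of the path in which the bonds change. On its position, the blind forecast that the transition state would be late does not hold: judged by how far the bond changes have come, the transition state is central.

Do the two bonds to H9 change one after the other? The calculation has it that C9-H9 reaches half of its change at 44% of the stretch of the path in which the bonds change, and that N3-H9 reaches half of its change at 46% of that stretch. On the sequence, the blind forecast that C9-H9 would change before N3-H9 along the path stays open: the calculation does not settle it.

What remains is the product side: where is H9 beyond the top, and what is the energy there? In the calculation, at 78% of the stretch of the path in which the bonds change the electronic energy at B3LYP-D3(BJ)/def2-SVP in the gas phase is 64.1 kcal/mol above the minimum at the reactant end of the path, with N3-H9 at 1.05 Å (bond order 0.76), C9-H9 at 1.68 Å (0.13).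

Is there any further event hidden along the way? On the shape of the path, the blind forecast that the path would run in one stage holds: the path has a single stage.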